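`C[C:5](=[O:7])[CH2:4]C[OH:2]`

Before any number is trusted, the ring has to be traced. At the saddle point the reacting atoms form a ring of six: C5, O7, H2, O2, C4 and H4. The starting molecule is `CC(=O)CCO`, with labels `C[C:5](=[O:7])[CH2:4]C[OH:2]`, a chain that carries a ketone group at C5 and a hydroxyl group at O2. The product is `C[C@@H](O)[C@H]1CO1`, with labels `C[C@@H:5]([OH:7])[C@H:4]1C[O:2]1`.

What has to change between the two drawings? H4 is bonded to C4 in the reactant and to C5 in the product: C4-H4 breaks and C5-H4 forms. H2 is bonded to O2 in the reactant and to O7 in the product: O2-H2 breaks and O7-H2 forms. O2 is already linked to C4 through one methylene carbon, so the new bond C4-O2 forms a ring of three atoms in the product, two carbons and one oxygen. C5-O7, drawn double in the ketone, drops to a single bond. Three bonds form and two break, all in the same step.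

A sceptic asks what a barrier for such a step means before asking how high it is. At which level were the structures found, in which medium, in which kind of energy, and counted from where? Here the level is B3LYP-D3(BJ)/def2-SVP in the gas phase and the energies are given in electronic energy, unless something else is named; a barrier is counted from the minimum at the reactant end of the path. The saddle point and the minima on both sides were optimised there; every other level named below is a single point on those structures.

How high is the barrier with the geometries' own method, and how much energy separates the two ends of the path? The search for the saddle point yields a barrier of 80.0 kcal/mol in electronic energy above the minimum at the reactant end of the path at B3LYP-D3(BJ)/def2-SVP in the gas phase. Between reactant and product the calculation finds a 28.9 kcal/mol reaction energy in electronic energy between the minima at the two ends of the path at B3LYP-D3(BJ)/def2-SVP in the gas phase.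

What part of the barrier belongs to the dispersion term? Leaving the term out gives a barrier of 80.4 kcal/mol in electronic energy above the minimum at the reactant end of the path at B3LYP/def2-SVP//B3LYP-D3(BJ)/def2-SVP in the gas phase, and at B3LYP-D3(BJ)/def2-SVP, in electronic energy, the D3(BJ) dispersion term moves the barrier, counted from the minimum at the reactant end of the path, by 0.3 kcal/mol, which counts as about the same. The matching value for the two ends is a 28.7 kcal/mol reaction energy in electronic energy between the minima at the two ends of the path at B3LYP/def2-SVP//B3LYP-D3(BJ)/def2-SVP in the gas phase.

What does the next level say of the same structures? It returns a barrier of 84.5 kcal/mol in electronic energy above the minimum at the reactant end of the path at M06-2X/def2-TZVP//B3LYP-D3(BJ)/def2-SVP in the gas phase. As for the shift, set against B3LYP-D3(BJ)/def2-SVP, M06-2X/def2-TZVP//B3LYP-D3(BJ)/def2-SVP raises the barrier, counted from the minimum at the reactant end of the path, by 4.5 kcal/mol, both in electronic energy in the gas phase. For the product against the reactant it has a 23.5 kcal/mol reaction energy in electronic energy between the minima at the two ends of the path at M06-2X/def2-TZVP//B3LYP-D3(BJ)/def2-SVP in the gas phase.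

One level remains to be asked. For the two ends of the path it comes to a 26.3 kcal/mol reaction energy in electronic energy between the minima at the two ends of the path at ωB97M-V/def2-TZVP//B3LYP-D3(BJ)/def2-SVP in the gas phase. Its single points put the saddle point at a barrier of 82.8 kcal/mol in electronic energy above the minimum at the reactant end of the path at ωB97M-V/def2-TZVP//B3LYP-D3(BJ)/def2-SVP in the gas phase. And the shift: set against B3LYP-D3(BJ)/def2-SVP, ωB97M-V/def2-TZVP//B3LYP-D3(BJ)/def2-SVP raises the barrier, counted from the minimum at the reactant end of the path, by 2.8 kcal/mol, both in electronic energy in the gas phase.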